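`C[Se:8]c1ccc(Cl)cc1.C1CC1[C:1](=[O:5])[O:3][OH:9]`

In the selenide, Se8 carries a methyl group and an aryl ring with a chlorine atom para to the selenium. In the peracid, C1 bears a cyclopropyl group, the doubly bonded O5 and the singly bonded O3; O3 is joined to O9, and O9 carries H9. The reaction as drawn is `C[Se:8]c1ccc(Cl)cc1.C1CC1[C:1](=[O:5])[O:3][OH:9]>>C[Se@:8](c1ccc(Cl)cc1)=[O:9].C1CC1[C:1]([OH:5])=[O:3]`. The step drawn here, read from left to right, is an oxidation of a selenide to the selenoxide by a peracid. Reading the two sides against each other, Se8-O9 forms and O9-O3 breaks, so O9 passes from the peracid to the selenium. The hydrogen changes place as well: O9-H9 breaks and H9-O5 forms. Within the acid part, C1-O5 drops to a single bond and O3-C1 rises to a double bond. How high is the barrier to this transfer, what is the energy of the step as a whole, and how far do these numbers differ from one level to another?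

The saddle point and the minima on both sides were optimised at B3LYP-D3(BJ)/def2-SVP; each other level below is a single point on those structures. The level is B3LYP-D3(BJ)/def2-SVP in the gas phase, the energies are given in electronic energy and a barrier is counted from the separated molecules, unless something else is named. For the transfer of O9 to Se8, the calculation gives a barrier of 2.0 kcal/mol at B3LYP-D3(BJ)/def2-SVP in the gas phase, in electronic energy, above the separated molecules. The step as a whole comes to a reaction energy of -24.4 kcal/mol at B3LYP-D3(BJ)/def2-SVP in the gas phase, in electronic energy, between the separate, relaxed molecules of the two sides.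

Taking one basis set after another, what does B3LYP-D3(BJ)/def2-TZVP give? For the transfer of O9, this single point returns a barrier of 3.3 kcal/mol at B3LYP-D3(BJ)/def2-TZVP//B3LYP-D3(BJ)/def2-SVP in the gas phase, in electronic energy, above the separated molecules. The two sides of the step are then separated by a reaction energy of -31.4 kcal/mol at B3LYP-D3(BJ)/def2-TZVP//B3LYP-D3(BJ)/def2-SVP in the gas phase, in electronic energy, between the separate, relaxed molecules of the two sides. With B3LYP-D3(BJ)/def2-SVP as the reference, B3LYP-D3(BJ)/def2-TZVP//B3LYP-D3(BJ)/def2-SVP gives a barrier, counted from the separated molecules, that is 1.3 kcal/mol higher, in electronic energy in the gas phase.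

Turning from one functional to another, what does PBE0-D3(BJ)/def2-SVP give? Its single point returns a barrier of 6.0 kcal/mol at PBE0-D3(BJ)/def2-SVP//B3LYP-D3(BJ)/def2-SVP in the gas phase, in electronic energy, above the separated molecules. For the step as a whole, the value is a reaction energy of -24.5 kcal/mol at PBE0-D3(BJ)/def2-SVP//B3LYP-D3(BJ)/def2-SVP in the gas phase, in electronic energy, between the separate, relaxed molecules of the two sides. With B3LYP-D3(BJ)/def2-SVP as the reference, PBE0-D3(BJ)/def2-SVP//B3LYP-D3(BJ)/def2-SVP gives a barrier, counted from the separated molecules, that is 4.0 kcal/mol higher, in electronic energy in the gas phase.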